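`Fc1ccc([N:6]=[N+:2]=[N-:1])cc1.CS[C:4]#[C:5]C`

Let us start with what sits on the reacting atoms. N6 of the azide carries the para-fluorophenyl ring, and N1 at the far end carries no substituent. On the alkyne, C4 carries the methylthio group and C5 carries the methyl group. We write the step out: `Fc1ccc([N:6]=[N+:2]=[N-:1])cc1.CS[C:4]#[C:5]C>>CS[c:4]1[n:6](-c2ccc(F)cc2)[n:2][n:1][c:5]1C`. As drawn, from left to right, this step is a 1,3-dipolar cycloaddition of an azide to an alkyne. Two bonds form, N6-C4 and N1-C5. The product ring has five atoms, three nitrogens and two carbons.

What might we expect from these structures? The forecaster judged this alkyne a sluggish partner for want of strong activation. The forecaster reasoned that the methylthio group should polarise the alkyne and that pairing N1 with C5 and N6 with C4 should lower the barrier somewhat. The forecaster expected the substituents at the forming bonds to offset part of that gain. The forecaster reasoned that trading two pi bonds for two sigma bonds should make the step strongly downhill, and that the adjacent aryl and methylthio groups should take some of that back.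

So how high is the climb? What follows is electronic energy at ωB97M-V/def2-TZVP on geometries from B3LYP-D3(BJ)/def2-SVP in the gas phase wherever nothing else is named, with each barrier counted from the separated molecules. The calculation gives a barrier in electronic energy above the separated molecules at ωB97M-V/def2-TZVP//B3LYP-D3(BJ)/def2-SVP in the gas phase that comes to 20.4 kcal/mol. The blind forecast of 25.0 kcal/mol for the barrier in electronic energy above the separated molecules at ωB97M-V/def2-TZVP//B3LYP-D3(BJ)/def2-SVP in the gas phase lies 4.6 kcal/mol over the calculated value.

Now we walk along the kinds of energy. First comes a barrier in electronic energy with zero-point energy above the separated molecules at ωB97M-V/def2-TZVP//B3LYP-D3(BJ)/def2-SVP in the gas phase that comes to 21.0 kcal/mol. The enthalpy of activation is the enthalpy difference between the saddle point and the separated molecules: electronic energy plus zero-point and thermal energy and the pressure-volume term, with no entropy in it. Here we find a barrier in enthalpy above the separated molecules at ωB97M-V/def2-TZVP//B3LYP-D3(BJ)/def2-SVP in the gas phase that comes to 20.7 kcal/mol. The next rung is a barrier in free energy (harmonic, 1 atm) above the separated molecules at ωB97M-V/def2-TZVP//B3LYP-D3(BJ)/def2-SVP in the gas phase that comes to 33.7 kcal/mol. Treating the low modes differently, we reach a barrier in free energy (low modes after Grimme, 1 atm) above the separated molecules at ωB97M-V/def2-TZVP//B3LYP-D3(BJ)/def2-SVP in the gas phase that comes to 34.6 kcal/mol. Changing the standard state brings a barrier in free energy (low modes after Grimme, 1 M) above the separated molecules at ωB97M-V/def2-TZVP//B3LYP-D3(BJ)/def2-SVP in the gas phase that comes to 32.8 kcal/mol. Its harmonic partner is a barrier in free energy (harmonic, 1 M) above the separated molecules at ωB97M-V/def2-TZVP//B3LYP-D3(BJ)/def2-SVP in the gas phase that comes to 31.8 kcal/mol.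

Let us now keep the geometries and change the level. On the geometries optimised at B3LYP-D3(BJ)/def2-SVP, the saddle point's and those of the minima on both sides, the barrier in electronic energy above the separated molecules in the gas phase comes to 14.3 kcal/mol at B3LYP-D3(BJ)/def2-SVP, 12.9 kcal/mol at B3LYP-D3(BJ)/6-31G(d), 20.8 kcal/mol at ωB97X-D/6-311+G(d,p) and 20.4 kcal/mol at ωB97M-V/def2-TZVP. We take the shifts one at a time. Set against B3LYP-D3(BJ)/def2-SVP, B3LYP-D3(BJ)/6-31G(d)//B3LYP-D3(BJ)/def2-SVP lowers the barrier, counted from the separated molecules, by 1.4 kcal/mol, both in electronic energy in the gas phase. Next on the board, set against B3LYP-D3(BJ)/def2-SVP, ωB97X-D/6-311+G(d,p)//B3LYP-D3(BJ)/def2-SVP raises the barrier, counted from the separated molecules, by 6.5 kcal/mol, both in electronic energy in the gas phase.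

Where does the step lead? The geometry's own level has a -63.0 kcal/mol reaction energy in electronic energy between the minima at the two ends of the path at B3LYP-D3(BJ)/def2-SVP in the gas phase. The path ends with a -65.8 kcal/mol reaction energy in electronic energy between the minima at the two ends of the path at ωB97M-V/def2-TZVP//B3LYP-D3(BJ)/def2-SVP in the gas phase. We also have a -70.7 kcal/mol reaction energy in electronic energy between the separate, relaxed molecules of the two sides at ωB97M-V/def2-TZVP//B3LYP-D3(BJ)/def2-SVP in the gas phase. The blind forecast of -60.0 kcal/mol for the reaction energy in electronic energy between the separate, relaxed molecules of the two sides at ωB97M-V/def2-TZVP//B3LYP-D3(BJ)/def2-SVP in the gas phase lies 10.7 kcal/mol over the calculated value.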